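Trust nothing until the atoms are counted. The bond to be broken in `N#Cc1ccc([C:8]2=[CH:1][CH:3]=[CH:6][CH2:2][S:7]2)cc1>>N#Cc1ccc([C:8](/[CH:1]=[CH:3]\[CH:6]=[CH2:2])=[S:7])cc1` is S7-C2, and the drawing joins no pair of atoms that stands apart on the left. Read the two sides atom by atom. On the left, S7 is bonded to C8 and C2, and the ring runs S7, C8, C1, C3, C6, C2: six atoms, with C2 as the one saturated carbon, a methylene. On the right, S7 is bonded to C8 alone, and C2 is a methylene end on the chain C8, C1, C3, C6, C2. Between those two drawings, S7-C8 rises to a double bond, C3-C1 rises to a double bond and C2-C6 rises to a double bond, while C1-C8 drops to a single bond and C6-C3 drops to a single bond. C8 carries a benzene ring with a cyano group para to that attachment, and this ring is drawn alike on both sides.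

The step drawn here, read from left to right, is a six-electron ring opening of a 2H-thiopyran, in which the bond from sulfur to the saturated ring carbon breaks, to an open-chain thiocarbonyl compound with a cis middle double bond.

The drawings settle where the atoms stand at each end, and they leave the energies and the timing open. A sceptic fixes the terms before weighing any answer: energies are given in electronic energy at B3LYP-D3(BJ)/def2-SVP in the gas phase, unless something else is named, and a barrier is counted from the minimum at the reactant end of the path. Bond orders need the same care: by bond order is meant the Wiberg bond order in the IAO basis, by charge the IAO charge. Along the path the bonds change in one stage.

The bond to watch is S7-C2, and its length has to be read beside its energy. How far apart are S7 and C2 at a point near the start of the stretch, and what does that point cost? The point at 3% of the stretch of the path in which the bonds change has an electronic energy at B3LYP-D3(BJ)/def2-SVP in the gas phase of 8.3 kcal/mol above the minimum at the reactant end of the path, with 1.97 Å for S7-C2 (bond order 0.93).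

One reading of S7-C2 settles nothing. At which place does S7-C2 get to the middle of its change? S7-C2 reaches half of its change at 52% of the stretch of the path in which the bonds change.

Where does the transition state lie, then? The transition state comes at 70% of that stretch. How far has S7-C2 gone in bond order at that saddle point? At the transition state the breaking bond stands at 75% of its change in bond order; under 40% counts as early and over 60% as late, so it is late; the per cent of the stretch measures something else, the place on the way. And how high does the saddle point stand? The calculation finds a barrier in electronic energy above the minimum at the reactant end of the path at B3LYP-D3(BJ)/def2-SVP in the gas phase that comes to 27.0 kcal/mol. Beside it stands a barrier in electronic energy above the minimum at the reactant end of the path at ωB97M-V/def2-TZVP//B3LYP-D3(BJ)/def2-SVP in the gas phase that comes to 34.1 kcal/mol.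

What remains of S7-C2 at a point beyond that saddle? The point at 75% of the stretch of the path in which the bonds change has an electronic energy at B3LYP-D3(BJ)/def2-SVP in the gas phase of 26.9 kcal/mol above the minimum at the reactant end of the path, with 2.66 Å for S7-C2 (bond order 0.25). The path goes on beyond the point at 75% of that stretch: the energy there is still 5.1 kcal/mol above the minimum at the product end of the path. The two ends of the path stand apart by a reaction energy in electronic energy between the minima at the two ends of the path at B3LYP-D3(BJ)/def2-SVP in the gas phase that comes to 21.8 kcal/mol.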